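Take a look at the reacting atoms in `C1C[C:6](=[O+:2][O-:8])C1.CCC(=O)C1([SH:4])CC1>>CCC(=O)C1([S:4][C:6]2([O:2][OH:8])CCC2)CC1`. In the left-hand molecule, C6 is a member of a four-membered carbon ring and carries a double bond to O2. O2 bears a positive formal charge, and O8, bonded to it, bears a negative one. What about the partner? There S4 holds H4 and stands on a carbon of a three-membered ring, and that same ring carbon also carries a propanoyl group, a ketone with an ethyl end. The step drawn here, read from left to right, is an addition of the S-H bond of a single thiol molecule across a carbonyl oxide, computed in the gas phase.

What do you find on the right? One molecule, `CCC(=O)C1([S:4][C:6]2([O:2][OH:8])CCC2)CC1`. Which bonds are new? You can count two. C6-S4 forms, so the sulfur now links the three-membered ring to the four-membered ring. O8-H4 forms as well, and O8 becomes the oxygen of a hydroperoxy group, with O2 as the atom joining that group to C6. Which bond is gone? S4-H4 breaks, and the sulfur carries no hydrogen on the product side. And the double bond at C6? C6-O2 drops to a single bond. What has become of the two formal charges? You will find neither of them in the product as drawn.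

Both reaction energies are differences between the separate, relaxed molecules of the two sides, product side less reactant side; everything here is at B3LYP-D3(BJ)/def2-SVP in the gas phase, the geometries and harmonic frequencies too; throughout this class two molecules become one; free energies are for ideal gases at 298.15 K, each species at 1 atm; the entropy term of a correction is minus that temperature times the change of entropy, so a loss of entropy gives it a plus sign. In electronic energy the reaction energy is -49.1 kcal/mol, in free energy -30.8 kcal/mol: this step's correction comes to +18.3 kcal/mol. By itself the entropy term is +14.1 kcal/mol: of two molecules' translation and rotation only one molecule's is left in the product; zero-point energy and thermal enthalpy make up the other +4.2 kcal/mol of the correction. For the 30,148 computed steps of whatever class in which two molecules become one, the largest with 28 non-hydrogen atoms, the corrections have their median at +18.1 kcal/mol; +16.0 kcal/mol to +19.8 kcal/mol holds four in five; a step of an unknown class can go by the rule by the count of molecules: add 18.1 kcal/mol to its electronic reaction energy, with a margin of 2.1 kcal/mol. That count is mostly of cycloadditions, though, and a whole class of any kind can lie outside its margin, often at about 15 kcal/mol. Taken by itself, this class has 92 counted steps with a median correction of +17.8 kcal/mol, and +17.0 kcal/mol to +19.1 kcal/mol holds four in five; this step's own correction lies inside that range. The reaction energy in free energy of a further step of this class is estimated as its electronic reaction energy plus 17.8 kcal/mol, the margin being 1.3 kcal/mol, that range's farthest reach from its median, which covers at least four in five of the counted steps; such a margin covers the correction alone and says nothing of how accurate either reaction energy is. This step by the count of molecules: -31.0 kcal/mol, against -30.8 kcal/mol from the calculation, a gap of 0.2 kcal/mol, inside the count's margin of 2.1 kcal/mol. The class's rule on this step: -49.1 kcal/mol plus 17.8 kcal/mol gives -31.3 kcal/mol, which lies 0.5 kcal/mol from the computed -30.8 kcal/mol, inside the class's margin of 1.3 kcal/mol; the nearer estimate is the one by the count of molecules.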